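Of the two bonds this step has to make, does either stand further along than the other at the transition state?

The step as drawn is `COC(=O)C[N+:7](=[CH2:9])[O-:6].COC(=O)OC[C:5]#[CH:8]>>COC(=O)C[N:7]1[CH2:9][C:5](COC(=O)OC)=[CH:8][O:6]1`. As drawn, from left to right, this step is a 1,3-dipolar cycloaddition of a nitrone to an alkyne. Partner A is `[CH2:9]=[N+:7]([O-:6])CC(=O)OC`, which bears O6, N7 and C9, and partner B is `[CH:8]#[C:5]COC(=O)OC`, which bears C5 and C8.

Start with the drawing. In partner A, N7 carries the formal positive charge and O6 the formal negative one. C9 is a methylene end, double-bonded to N7, and N7 also bears a methylene group that leads to the methyl ester group. In partner B, C8 is the terminal carbon of the triple bond and still has its hydrogen, while C5 bears a methylene group linked through oxygen to the carbonate group. In the product, C9-C5 and O6-C8 are new bonds, and N7, C9, C5, C8 and O6 make up a ring of five atoms. C9-N7 drops to a single bond, and C5-C8 is drawn as a double bond in the ring.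

That leaves several things open. Does anything lie between the two sides? How long are the new bonds at the transition state, and how far has each come? Which partner gives up charge, what does bending each partner cost, and how high is the barrier?

Take the path itself: the path runs in one stage. Its transition state has lengths of 2.21 Å for C9-C5 and 2.13 Å for O6-C8 at the transition state. For comparison, the product end of the path has a C9-C5 distance of 1.52 Å at the product end of the path and an O6-C8 distance of 1.36 Å.

Distances need a second measure beside them, and here the charges are IAO charges and the bond orders are of Wiberg's kind, in the IAO basis, at B3LYP-D3(BJ)/def2-SVP. The transition state has a C9-C5 bond order of 0.32 at the transition state and an O6-C8 bond order of 0.31. C9-C5 has made 32% of its change in bond order, and O6-C8 has made 28% of its change in bond order. This answers the opening question: at the transition state, C9-C5 and O6-C8 are about equally far along. Where does that place the saddle point between the two ends? On average the two forming bonds stand at 30% of their change in bond order at the transition state, and this is an early transition state.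

What has become of the bonds inside the partners? The same structure has a C9-N7 bond order of 1.42 at the transition state, a C5-C8 bond order of 2.51 and an N7-O6 bond order of 1.23.

Does charge pass from one partner to the other on the way there? Partner A has given up 0.06 e of charge at the transition state, and partner B has taken up 0.06 e of charge at the transition state.

Now the energies. What follows is electronic energy at ωB97X-D/def2-SVP on geometries from B3LYP-D3(BJ)/def2-SVP in the gas phase, with each barrier counted from the separated molecules, wherever nothing else is named. What does it cost to bend each partner into its shape at the saddle point? The electronic distortion energy of partner A at B3LYP-D3(BJ)/def2-SVP in the gas phase, 12.6 kcal/mol, is larger than that of partner B, 10.6 kcal/mol. Against this cost stands an electronic interaction energy of -19.6 kcal/mol between the two distorted partners at the transition state at B3LYP-D3(BJ)/def2-SVP in the gas phase.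

How high is the barrier, and how much does it depend on the method? On the geometries optimised at B3LYP-D3(BJ)/def2-SVP, the saddle point's and those of the minima on both sides, the barrier in electronic energy above the separated molecules in the gas phase comes to 3.7 kcal/mol at B3LYP-D3(BJ)/def2-SVP, 9.0 kcal/mol at M06-2X/6-311+G(d,p), 7.2 kcal/mol at PBE0-D3(BJ)/def2-TZVP, 10.0 kcal/mol at ωB97X-D/6-311+G(d,p) and 6.6 kcal/mol at ωB97X-D/def2-SVP.

What does a surrounding continuum do to that height? The barrier, counted from the separated molecules, rises by 3.3 kcal/mol on the way from the gas phase into the SMD (solvation model based on density) continuum model of toluene, at B3LYP-D3(BJ)/def2-SVP, in electronic energy. Next to it, the barrier, counted from the separated molecules, rises by 5.9 kcal/mol on the way from the gas phase into the SMD (solvation model based on density) continuum model of acetonitrile, at B3LYP-D3(BJ)/def2-SVP, in electronic energy.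

Where does the step end? The two sides stand apart by a reaction energy of -61.6 kcal/mol at ωB97X-D/def2-SVP//B3LYP-D3(BJ)/def2-SVP in the gas phase, in electronic energy, between the separate, relaxed molecules of the two sides. With the geometries unchanged, a better level, ωB97M-V/def2-TZVP, gives this step a barrier of 9.4 kcal/mol and a reaction energy of -55.0 kcal/mol.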